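How high is the barrier of this step, and how far does the number differ from one level of theory to another?

Let us begin with the ring of atoms in which the bonds change, and with the step that holds it: `CC(=O)[CH:4]([N:3]=[C:1]=O)[O:5]C>>CC(=O)/[CH:4]=[N:3]/[C:1](=O)[O:5]C`. At the saddle point of this step the reacting atoms C1, N3, C4 and O5 form a ring of four atoms. Now read the two sides of the arrow atom by atom. On the left, O5 carries the methyl group and is bonded to C4, which also bears N3 and the acetyl group. N3 is doubly bonded to C1, the carbon of the isocyanate group. On the right, O5 is bonded to C1. So C4-O5 breaks and C1-O5 forms. C1-N3 drops to a single bond, and C4-N3 rises to a double bond.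

The saddle point and the minima on both sides were optimised at B3LYP-D3(BJ)/def2-SVP, and every other level here is a single point on those structures. How high is the barrier where the geometry was found? What do the single points give for this saddle point? And what separates the two ends of the path?

Barriers are counted from the minimum at the reactant end of the path; unless something else is named they are given in electronic energy, in the gas phase, at B3LYP-D3(BJ)/def2-SVP. For this step the calculation finds a 45.5 kcal/mol barrier in electronic energy above the minimum at the reactant end of the path at B3LYP-D3(BJ)/def2-SVP in the gas phase. The first single point gives a 45.2 kcal/mol barrier in electronic energy above the minimum at the reactant end of the path at B3LYP/def2-SVP//B3LYP-D3(BJ)/def2-SVP in the gas phase. The second brings a 50.3 kcal/mol barrier in electronic energy above the minimum at the reactant end of the path at M06-2X/def2-TZVP//B3LYP-D3(BJ)/def2-SVP in the gas phase. The third comes out with a 46.1 kcal/mol barrier in electronic energy above the minimum at the reactant end of the path at ωB97M-V/def2-TZVP//B3LYP-D3(BJ)/def2-SVP in the gas phase.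

Now the two ends of the path, in the same order. The optimised minima give a -0.4 kcal/mol reaction energy in electronic energy between the minima at the two ends of the path at B3LYP-D3(BJ)/def2-SVP in the gas phase. The first single point has a -1.7 kcal/mol reaction energy in electronic energy between the minima at the two ends of the path at B3LYP/def2-SVP//B3LYP-D3(BJ)/def2-SVP in the gas phase. The second brings a -0.2 kcal/mol reaction energy in electronic energy between the minima at the two ends of the path at M06-2X/def2-TZVP//B3LYP-D3(BJ)/def2-SVP in the gas phase. The third comes out with a -1.8 kcal/mol reaction energy in electronic energy between the minima at the two ends of the path at ωB97M-V/def2-TZVP//B3LYP-D3(BJ)/def2-SVP in the gas phase.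

How far does each single point stand from the geometry's own level? Start with the dispersion term: at B3LYP-D3(BJ)/def2-SVP, in electronic energy, the D3(BJ) dispersion term moves the barrier, counted from the minimum at the reactant end of the path, by 0.3 kcal/mol, which counts as about the same. For the second single point, going from B3LYP-D3(BJ)/def2-SVP to M06-2X/def2-TZVP//B3LYP-D3(BJ)/def2-SVP, in electronic energy in the gas phase, raises the barrier, counted from the minimum at the reactant end of the path, by 4.8 kcal/mol. For the third, going from B3LYP-D3(BJ)/def2-SVP to ωB97M-V/def2-TZVP//B3LYP-D3(BJ)/def2-SVP, in electronic energy in the gas phase, moves the barrier, counted from the minimum at the reactant end of the path, by 0.6 kcal/mol, which counts as about the same.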